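As drawn in `O=C1[C@H](CCO1)[N:8](Cc1ccccc1C(F)(F)F)CCC[CH2:9][Br:7]>>[N+:8]1([C@H]2CCOC2=O)([CH2:9]CCC1)Cc1ccccc1C(F)(F)F.[Br-:7]`, the reacting nitrogen N8 carries three carbon groups: the ring carbon of a lactone, directly next to its carbonyl group; a methylene bearing a benzene ring, with a trifluoromethyl group on the neighbouring ring carbon; and a four-carbon chain whose terminal methylene, C9, holds Br7. Three methylene groups link N8 to C9, and C9 bears its two hydrogens and Br7 beside that chain. N8 and C9 belong to one molecule, so the new bond closes a ring. That ring has five atoms in the product. The step is a displacement of bromide by an amine of the same chain, which closes a ring. Two bonds are involved: N8-C9 forms and C9-Br7 breaks. In the reactant N8 is neutral; in the product it bears four carbon substituents and a formal positive charge, and Br7 stands apart as bromide. Neither the lactone nor the benzene ring has a bond on the list of those that change. Three questions remain open. How long are the two bonds at the saddle point? How much bonding does each have there? And what is the barrier? The saddle point shows N8-C9 measuring 1.97 Å and C9-Br7 at 2.59 Å at the saddle. Beside these stand C9-Br7 at 1.95 Å in the path's first minimum and N8-C9 at 1.55 Å at the product end of the path. One convention matters here: the Wiberg bond orders are those of GFN2-xTB. The optimised transition state has an N8-C9 bond order of 0.36 at the saddle and a C9-Br7 bond order of 0.50. Both geometries and energies stem from a neural network potential named OrbMol v2. Now to the energies: barriers count from the path's first minimum, as gas-phase electronic energy, if nothing else is said. For the climb to the saddle point, the computation gives a barrier of 32.3 kcal/mol. Where does the step end? The products of the drawn step come with a reaction energy of 19.8 kcal/mol, from the first minimum to the last, the products lying together as an ion pair. The path was followed from a single initial conformer. The potential was built to copy ωB97M-V/def2-TZVPD. The uphill reaction energy belongs to the gas phase. A polar solvent stabilises the ammonium and bromide ions, and there such a ring closure runs downhill.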